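Groups, straight off the drawing of `C[C:1](/[CH:9]=[C:7](/C=O)[CH:8]=[CH2:4])=[C:5]=O>>C[C:1]1=[CH:9][C:7](C=O)=[CH:8][CH2:4][C:5]1=O`: a methyl group on C1, right next to the ketene carbon C5, and a formyl group on C7, which also carries C9 and C8. The step drawn here, read from left to right, is a six-electron ring closure of a dienylketene to a cyclohexa-2,4-dienone. The reactant is an open chain running C5, C1, C9, C7, C8, C4. C5 is the ketene carbon, double-bonded to both its oxygen and C1. C9 and C7 share a double bond, C8 and C4 share another, and C4 is a terminal methylene end. C9 and C8 each bear one hydrogen. The product is a six-membered carbon ring with a ketone in it. The drawing has one bond forming and none breaking: C5-C4 is the new bond, joining the ketene carbon to the methylene end, and the chain closes to the ring. In the ring, the ketone carbon C5 has C1 with its methyl group on one side and C4, now a ring methylene, on the other. Along the ring, C5-C1 drops to a single bond, C1-C9 rises to a double bond, C9-C7 drops to a single bond, C7-C8 rises to a double bond and C8-C4 drops to a single bond. A reaction energy is the difference between the minima at the two ends of the path; electronic energies in the gas phase are used throughout; the geometries come from B3LYP-D3(BJ)/def2-SVP and stay the same at both levels. At B3LYP-D3(BJ)/def2-SVP this step's reaction energy is -33.1 kcal/mol; at B3LYP-D3(BJ)/def2-TZVP it is -30.4 kcal/mol: the reaction energy shifts by +2.7 kcal/mol. For this class (67 counted steps), the same change of level shifts the reaction energy by +2.7 kcal/mol in the median, by +2.2 kcal/mol to +3.1 kcal/mol in eight of ten; among those counted, this step lies inside that span. Given a further step of the class, the class's rule gives its reaction energy at B3LYP-D3(BJ)/def2-TZVP as the one at B3LYP-D3(BJ)/def2-SVP plus 2.7 kcal/mol; the margin is 0.5 kcal/mol (how far the span above reaches from its median); the margin tells how well the one level can stand in for the other in this class, not how accurate either is. Worked on this step, -33.1 kcal/mol plus 2.7 kcal/mol makes -30.4 kcal/mol: the value at B3LYP-D3(BJ)/def2-TZVP, to the tenth.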